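For the step `C=[C:6]([CH:4]=[O:1])[N:7](C)N>>C=[C:6]1[O:1][CH:4]1[N:7](C)N`, which bonds change between the labelled atoms, how does its barrier in two kinds of calculation stand among the steps of its class, and what is to be allowed for on a next step?

This step is classed by the bonds that change in it: a carbon-nitrogen bond forms, a carbon-oxygen bond forms, a carbon-nitrogen bond breaks and a carbon-oxygen double bond becomes a single bond; the other members are steps that start from one molecule, taken from two public data sets and computed anew, that share this pattern. In the steps of one class the same bonds change and the same ones share an atom; the members have at most 9 non-hydrogen atoms.

As drawn, C6 carries three groups: a terminal methylene group joined by a double bond, the formyl group through C4, and the nitrogen N7. C4 is the aldehyde carbon, with one hydrogen and a double bond to O1. N7 bears a methyl group and an amino group besides its bond to C6. The molecule is an unsaturated aldehyde and a hydrazine in one. C4 and N7 are both neighbours of C6 and share no bond. In the step, N7-C6 breaks and N7-C4 forms, which passes the nitrogen from C6 to C4. C6-O1 forms, and C4-O1 drops to a single bond. At the saddle point the reacting atoms form a ring of four atoms: N7, C4, O1 and C6. The product has a new ring of three atoms, made of C4, O1 and C6, in which C6 bears oxygen in place of nitrogen and C4 bears N7.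

The geometries come from B3LYP-D3(BJ)/def2-SVP; the barriers, electronic energies in the gas phase, count from the minimum at the reactant end of the path. This step's barrier is 84.5 kcal/mol at B3LYP/def2-SVP and 85.4 kcal/mol at B3LYP-D3(BJ)/def2-SVP: it moves by +0.9 kcal/mol. Among the 109 steps of its class computed alike the median move is -0.3 kcal/mol; between -0.9 kcal/mol and +0.7 kcal/mol lie eight of ten: this step lies over the upper end of that span. A small median move, -0.3 kcal/mol: the allowance is what to mind; take the barrier at B3LYP/def2-SVP of a next step computed alike and add the median of its class; the barrier at B3LYP-D3(BJ)/def2-SVP should lie within 1.0 kcal/mol of that: eight of ten or more of the counted steps lay inside. Taken as it is, this step's barrier at B3LYP/def2-SVP misses the one at B3LYP-D3(BJ)/def2-SVP by 0.9 kcal/mol; the class's median added gives a sum of 84.2 kcal/mol, 1.2 kcal/mol away: outside the allowance; on this step the median added makes the miss larger, not smaller. This step belongs to the 109 steps counted.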